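In the step drawn here, which change comes first: the new bond to boron, the new carbon-carbon bond, or the loss of the old bond at boron? The reaction is `CC[C:6]#[C:2][CH2:8][B:9]1OCCO1.FC[CH:1]=[O:4]>>CC[C:6](=[C:2]=[CH2:8])[C@H:1](CF)[O:4][B:9]1OCCO1`. As drawn, from left to right, this step is a propargylboration of an aldehyde, in which the far end of the triple bond takes the carbonyl carbon over a ring of six. Partner A is `CC[C:6]#[C:2][CH2:8][B:9]1OCCO1`, which bears C2, C6, C8 and B9, and partner B is `[O:4]=[CH:1]CF`, which bears C1 and O4.

In partner A, B9 stands on the methylene carbon C8, which is joined to C2 of the triple bond C6-C2, and C6 bears an ethyl group. The ring at B9 has five atoms, two of them oxygen. In partner B, C1 bears the fluoromethyl group and is doubly bonded to O4. Two bonds form, C6-C1 and B9-O4, and one breaks, C8-B9. Meanwhile C2-C8 rises to a double bond, C6-C2 drops to a double bond, and O4-C1 drops to a single bond.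

Do these changes share one stage of the path? Along the path the bonds change in one stage. The reacting atoms form a ring of six atoms, and the optimised structure has C6-C1 at 2.22 Å and B9-O4 at 1.54 Å and C8-B9 at 1.73 Å at the transition state. Bond orders are Wiberg bond orders in the IAO basis and charges are IAO charges, at B3LYP-D3(BJ)/def2-SVP.

How far has each bond come? Of the two new bonds, B9-O4 stands at 62% of its change in bond order at the transition state, and C6-C1 stands at 30% of its change in bond order. At the old bond to boron, C8-B9 stands at 28% of its change in bond order. As for the sequence, along the path B9-O4 changes before C6-C1, and along the path B9-O4 changes before C8-B9. Where between the two ends of the path does this structure lie? The saddle point is central.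

Which partner gives up charge? In the computed charges, partner B has given up 0.07 e of charge at the transition state, and partner A has taken up 0.07 e of charge at the transition state.

What does it cost to bend each partner into shape? The level is ωB97X-D/def2-SVP//B3LYP-D3(BJ)/def2-SVP in the gas phase, the energies are given in electronic energy and a barrier is counted from the complex of the two partners, unless something else is named. In the calculation, the electronic distortion energy of partner B at B3LYP-D3(BJ)/def2-SVP in the gas phase, 11.2 kcal/mol, is smaller than that of partner A, 38.5 kcal/mol.

How high is the climb? The computed profile has a barrier of 12.3 kcal/mol at ωB97X-D/def2-SVP//B3LYP-D3(BJ)/def2-SVP in the gas phase, in electronic energy, above the complex of the two partners. The step ends with a -35.7 kcal/mol reaction energy at ωB97X-D/def2-SVP//B3LYP-D3(BJ)/def2-SVP in the gas phase, in electronic energy, between the minima at the two ends of the path.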